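`N#C[C:8]([CH:4]=[CH2:6])=[CH2:3].C1CC1[CH:1]=[S:2]`

Student: We replace the cyano group on C8 by a formyl group. What does that do to the ring closure?

Tutor: Begin with the ring of six atoms in which the bonds change: C1, S2, C3, C8, C4 and C6. Here is the cyano reaction as drawn: `N#C[C:8]([CH:4]=[CH2:6])=[CH2:3].C1CC1[CH:1]=[S:2]>>N#C[C:8]1=[CH:4][CH2:6][C@H:1](C2CC2)[S:2][CH2:3]1`. The formyl member starts from `[CH2:6]=[CH:4][C:8](=[CH2:3])C=O` and meets the same partner, `[S:2]=[CH:1]C1CC1`. Read the drawing atom by atom. C6-C1 forms and C3-S2 forms, and those two bonds close the ring. C1-S2 drops to a single bond. C8-C3 and C6-C4 drop to single bonds as well, and C4-C8 rises to a double bond.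

Now look at where the group sits. It stands on C8, an atom of the ring that takes no new bond. C3 takes its new bond to S2, and C3 is bonded to C8. C6 takes its new bond to C1, and C6 is two bonds from C8. Three questions stand open. How high is each barrier? How far has each new bond come at the transition state? What charge sits on sulfur there?

The energies need a convention: unless something else is named, barriers are counted from the separated molecules and given in electronic energy, in the gas phase, at ωB97M-V/def2-TZVP//B3LYP-D3(BJ)/def2-SVP. In the calculation, going from the cyano member to the formyl member lowers the barrier in electronic energy above the separated molecules at ωB97M-V/def2-TZVP//B3LYP-D3(BJ)/def2-SVP in the gas phase by 1.8 kcal/mol, from 11.3 kcal/mol to 9.5 kcal/mol.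

Now the two transition states, one bond at a time. For these, charges are IAO charges and bond orders are Wiberg bond orders in the IAO basis, at B3LYP-D3(BJ)/def2-SVP. Where does each stand on its path? The transition state is early in both members. Take C3-S2, whose carbon is attached to C8, and ask how far it has come. The share of its change in bond order that C3-S2 has made at the transition state of the formyl member, 48%, is larger than that at the transition state of the cyano member, 41%. Setting that bond beside its partner, at the transition state of the formyl member, C3-S2 is further along than C6-C1. C6-C1 is the other new bond, and with it come the charges on the carbons of the ring. The two members are about the same in the share of its change in bond order that C6-C1 has made, the charge on C6, the charge on C3 and the charge on C1, all at the transition state.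

The step ends in the six-membered ring of `N#CC1=CC[C@H](C2CC2)SC1` for the cyano member and `O=CC1=CC[C@H](C2CC2)SC1` for the formyl member. For these two products, the reaction energy in electronic energy between the separate, relaxed molecules of the two sides at ωB97M-V/def2-TZVP//B3LYP-D3(BJ)/def2-SVP in the gas phase for the formyl member, -45.1 kcal/mol, is lower than that for the cyano member, -42.0 kcal/mol. A second look at the barriers: the barrier in electronic energy above the separated molecules at B3LYP-D3(BJ)/def2-SVP in the gas phase for the cyano member, 5.1 kcal/mol, is higher than that for the formyl member, 3.6 kcal/mol.

Now sulfur, the atom that takes the bond from C3. At S2 itself, the charge on S2 at the transition state of the cyano member, -0.01 e, is more negative than that at the transition state of the formyl member, 0.04 e. Does the charge on S2 at the transition state go along with the barrier in this pair?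

In this pair the lower barrier in electronic energy above the separated molecules at ωB97M-V/def2-TZVP//B3LYP-D3(BJ)/def2-SVP in the gas phase goes with the more positive charge on S2 at the transition state.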